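`CC[N+:3](=[CH2:8])[O-:6].C[C:2]#[CH:7]`

Five nitrones, one alkyne. I start with what sits on the reacting atoms. In every member C8 is a bare methylene end, double-bonded to N3. N3 carries the formal positive charge and O6 the formal negative charge. On the other side stands propyne: C2 bears the methyl group, and C7 bears a hydrogen. The ethyl case shows the labels: `CC[N+:3](=[CH2:8])[O-:6].C[C:2]#[CH:7]>>CC[N:3]1[CH2:8][CH:7]=[C:2](C)[O:6]1`.

Which bonds change as drawn? Two bonds form. C8-C7 forms. O6-C2 forms. C8-N3 drops to a single bond. C7-C2 goes from triple to double as drawn. At the transition state the reacting atoms form a ring of five atoms.

What differs? Only the group on N3. N3 gains no new bond of its own. The attaching carbon of the group is two bonds from C8 and two bonds from O6. I sort the members into two groups. In the first, a ring carbon sits directly on N3: phenyl in `[CH2:8]=[N+:3]([O-:6])c1ccccc1` and cyclopropyl in `[CH2:8]=[N+:3]([O-:6])C1CC1`. The drawn rings have six and three atoms. In the second, a methylene carbon sits on N3: (methoxycarbonyl)methyl in `C=[N+]([O-])CC(=O)OC`, ethyl in `C=[N+]([O-])CC` and allyl in `C=CC[N+](=C)[O-]`. These three differ in what comes behind that methylene: an ester carbonyl, a methyl group or a vinyl group.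

Now the reasoning from the structures alone. The forecaster reasoned that phenyl would conjugate with the nitrone and would lose that conjugation at the transition state, so it expected that phenyl would have the highest barrier. Cyclopropyl should do the same thing more weakly, and it should sit just below phenyl. The forecaster argued that the ester carbonyl would pull electron density inductively and sharpen the match with propyne. It expected that this member would react most easily. The forecaster judged that the vinyl group of allyl would pull slightly and that allyl would fall just below ethyl. Ethyl should land in the middle as the plain reference.

Energies now. Energies are given in electronic energy at ωB97M-V/def2-TZVP//B3LYP-D3(BJ)/def2-SVP in the gas phase, unless something else is named, and a barrier is counted from the separated molecules. On the ordering of the five barriers, the blind forecast that the barriers would rise in the order the (methoxycarbonyl)methyl member, the allyl member, the ethyl member, the cyclopropyl member and the phenyl member does not hold: in rising order of the barrier in electronic energy above the separated molecules at ωB97M-V/def2-TZVP//B3LYP-D3(BJ)/def2-SVP in the gas phase: the phenyl member, 10.3 kcal/mol, and the (methoxycarbonyl)methyl member, 10.9 kcal/mol, about the same; the allyl member, 12.3 kcal/mol; the ethyl member, 13.7 kcal/mol, and the cyclopropyl member, 14.0 kcal/mol, about the same. The series spans a range of 3.7 kcal/mol between the lowest and the highest value of the barrier in electronic energy above the separated molecules at ωB97M-V/def2-TZVP//B3LYP-D3(BJ)/def2-SVP in the gas phase in the series.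

I turn to the reaction energies. For the phenyl group the calculation has a reaction energy of -54.5 kcal/mol in electronic energy between the separate, relaxed molecules of the two sides at ωB97M-V/def2-TZVP//B3LYP-D3(BJ)/def2-SVP in the gas phase for the phenyl member. Cyclopropyl comes with a reaction energy of -52.0 kcal/mol in electronic energy between the separate, relaxed molecules of the two sides at ωB97M-V/def2-TZVP//B3LYP-D3(BJ)/def2-SVP in the gas phase for the cyclopropyl member. Moving to the open chains, I find a reaction energy of -54.6 kcal/mol in electronic energy between the separate, relaxed molecules of the two sides at ωB97M-V/def2-TZVP//B3LYP-D3(BJ)/def2-SVP in the gas phase for the (methoxycarbonyl)methyl member. Next comes a reaction energy of -51.5 kcal/mol in electronic energy between the separate, relaxed molecules of the two sides at ωB97M-V/def2-TZVP//B3LYP-D3(BJ)/def2-SVP in the gas phase for the ethyl member. The allyl group brings a reaction energy of -52.6 kcal/mol in electronic energy between the separate, relaxed molecules of the two sides at ωB97M-V/def2-TZVP//B3LYP-D3(BJ)/def2-SVP in the gas phase for the allyl member.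

Does the reaction energy go along with the barrier here?

Among the five members, in every pair that differs in both, the lower barrier in electronic energy above the separated molecules at ωB97M-V/def2-TZVP//B3LYP-D3(BJ)/def2-SVP in the gas phase goes with the lower reaction energy between the separate, relaxed molecules of the two sides; in one further pair the barrier differs though the reaction energy does not.

Now the two forming bonds, C8-C7 and O6-C2. Bond orders are Wiberg bond orders in the IAO basis, at B3LYP-D3(BJ)/def2-SVP. In the ring-bearing pair, the two forming bonds have made 28% of their change in bond order on average at the transition state of the phenyl member, and the two forming bonds have made 32% of their change in bond order on average at the transition state of the cyclopropyl member. Among the chains, the two forming bonds have made 29% of their change in bond order on average at the transition state of the (methoxycarbonyl)methyl member. Then the two forming bonds have made 32% of their change in bond order on average at the transition state of the ethyl member, and the two forming bonds have made 30% of their change in bond order on average at the transition state of the allyl member. As for the place of the saddle point on the path, the transition state is early in all five members.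

How evenly do the two bonds change? For the ring-bearing pair I get a synchronicity of 0.82 at the transition state of the phenyl member and a synchronicity of 0.83 at the transition state of the cyclopropyl member. The chains give a synchronicity of 0.85 at the transition state of the (methoxycarbonyl)methyl member, a synchronicity of 0.85 at the transition state of the ethyl member and a synchronicity of 0.86 at the transition state of the allyl member.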